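I start with what sits on the reacting atoms in `c1ccc([C:3]#[N+:1][S-:7])cc1.C/[CH:9]=[CH:6]/c1ccco1>>C[C@H:9]1[C:3](c2ccccc2)=[N:1][S:7][C@@H:6]1c1ccco1`. C3 carries a phenyl ring. C3 is drawn with a triple bond to N1. N1 has a formal plus charge and S7 a formal minus charge. On the other partner, C9 carries a methyl group. C6 carries a furan ring. The double bond C9-C6 is drawn trans. On the right, C3 is double-bonded to N1, and S7 links N1 to C6. Two bonds form: C3-C9 and S7-C6. C9-C6 drops to a single bond. The product holds a five-membered ring.

The step drawn here, read from left to right, is a 1,3-dipolar cycloaddition of a nitrile sulfide to an alkene.

I take the forecaster's reasoning next, with no number yet. The forecaster judged the dipole fragile. It reasoned, mistakenly, that sulfur would hold its negative charge poorly (sulfur generally holds such a charge well, and a nitrile sulfide is fragile because its N-S bond breaks easily). That fragility should make the dipole reactive toward alkenes. The forecaster thought the furan ring would raise the highest occupied orbital of the alkene. The phenyl group on C3 should add some conjugative stabilisation to the dipole. The substituents on the alkene should exact some cost in the transition state. The forecaster weighed these effects against one another to reach its barrier. For the overall energy, the forecaster expected two new single bonds to replace a weak pi bond and the poorly stabilised dipole. It reasoned that the product would also gain a conjugated imine beside the phenyl ring.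

Now I need a number. Here is my convention: unless something else is named, barriers are counted from the separated molecules and given in electronic energy, in the gas phase, at ωB97M-V/def2-TZVP//B3LYP-D3(BJ)/def2-SVP. The calculation arrives at a barrier that comes to 10.7 kcal/mol in electronic energy above the separated molecules at ωB97M-V/def2-TZVP//B3LYP-D3(BJ)/def2-SVP in the gas phase. For this climb, the blind forecast of 9.0 kcal/mol for the barrier in electronic energy above the separated molecules at ωB97M-V/def2-TZVP//B3LYP-D3(BJ)/def2-SVP in the gas phase lies 1.7 kcal/mol under the calculated value and counts as a hit.

Next I move the starting point. Counted from the partners' complex, I get a barrier that comes to 19.0 kcal/mol in electronic energy above the complex of the two partners at ωB97M-V/def2-TZVP//B3LYP-D3(BJ)/def2-SVP in the gas phase. Counted from the complex of the two partners the barrier in electronic energy at B3LYP-D3(BJ)/def2-SVP in the gas phase is 10.1 kcal/mol higher than counted from the separated molecules. Keep basis-set superposition in mind: with a double-zeta basis, partners that sit close use each other's basis functions, so the complex and the saddle point both come out a few kcal/mol too low relative to the separated molecules.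

I keep the geometries now and change the method. With the saddle point and the minima on both sides kept as optimised at B3LYP-D3(BJ)/def2-SVP, the barrier in electronic energy above the separated molecules in the gas phase comes to 4.8 kcal/mol at B3LYP-D3(BJ)/def2-SVP, 5.1 kcal/mol at B3LYP-D3(BJ)/6-31G(d), 7.6 kcal/mol at B3LYP-D3(BJ)/def2-TZVP, 12.5 kcal/mol at M06-2X/def2-TZVP and 10.7 kcal/mol at ωB97M-V/def2-TZVP. I go through the shifts one at a time. From B3LYP-D3(BJ)/def2-SVP to B3LYP-D3(BJ)/6-31G(d)//B3LYP-D3(BJ)/def2-SVP the barrier, counted from the separated molecules, moves by 0.3 kcal/mol: the two values count as about the same; both barriers are in electronic energy in the gas phase. Then, from B3LYP-D3(BJ)/def2-SVP to B3LYP-D3(BJ)/def2-TZVP//B3LYP-D3(BJ)/def2-SVP the barrier, counted from the separated molecules, rises by 2.8 kcal/mol; both barriers are in electronic energy in the gas phase. Finally, from B3LYP-D3(BJ)/def2-SVP to M06-2X/def2-TZVP//B3LYP-D3(BJ)/def2-SVP the barrier, counted from the separated molecules, rises by 7.7 kcal/mol; both barriers are in electronic energy in the gas phase.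

Now I turn to where the step leads. The calculation lands on a reaction energy that comes to -47.9 kcal/mol in electronic energy between the separate, relaxed molecules of the two sides at ωB97M-V/def2-TZVP//B3LYP-D3(BJ)/def2-SVP in the gas phase. The blind forecast of -48.0 kcal/mol for the reaction energy in electronic energy between the separate, relaxed molecules of the two sides at ωB97M-V/def2-TZVP//B3LYP-D3(BJ)/def2-SVP in the gas phase lies 0.1 kcal/mol under the calculated value and counts as a hit. I also note a reaction energy that comes to -28.5 kcal/mol in electronic energy between the minima at the two ends of the path at B3LYP-D3(BJ)/def2-SVP in the gas phase. I close on a reaction energy that comes to -39.5 kcal/mol in electronic energy between the minima at the two ends of the path at ωB97M-V/def2-TZVP//B3LYP-D3(BJ)/def2-SVP in the gas phase.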